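Question: for the ring closure of `C[N-][N+]#CC(F)(F)F` with `C=CCOC` to give `COC[C@H]1CN(C)N=C1C(F)(F)F`, what does the phrase "the barrier" stand for, and how many values can one saddle point carry?

Start with the structures as drawn. In `C[N-:7][N+:3]#[C:9]C(F)(F)F` the carbon C9 bears the trifluoromethyl group and is triply bonded to the cationic N3, and the anionic N7 next to it bears a methyl group. In `COC[CH:2]=[CH2:8]` the alkene carbon C2 bears the methoxymethyl group, while C8 is an unsubstituted methylene end. C9-C2 forms and N7-C8 forms. The reacting atoms make a ring of five atoms at the transition state. C9-N3 drops to a double bond. C2-C8 drops to a single bond.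

How high does the saddle point lie, and what does each way of counting do to the value? A convention comes before any value: unless something else is named, an energy here is an electronic energy at ωB97M-V/def2-TZVP on geometries from B3LYP-D3(BJ)/def2-SVP in the gas phase, and a barrier is counted from the separated molecules. On that footing the computed result is a 7.2 kcal/mol barrier in electronic energy above the separated molecules at ωB97M-V/def2-TZVP//B3LYP-D3(BJ)/def2-SVP in the gas phase.

Now the kind of energy. With vibrational zero points included, the calculation gives an 8.4 kcal/mol barrier in electronic energy with zero-point energy above the separated molecules at ωB97M-V/def2-TZVP//B3LYP-D3(BJ)/def2-SVP in the gas phase. The thermal step leads to a 7.9 kcal/mol barrier in enthalpy above the separated molecules at ωB97M-V/def2-TZVP//B3LYP-D3(BJ)/def2-SVP in the gas phase. Next in line stands a 22.4 kcal/mol barrier in free energy (harmonic, 1 atm) above the separated molecules at ωB97M-V/def2-TZVP//B3LYP-D3(BJ)/def2-SVP in the gas phase. As a shift, going from electronic energy to free energy (harmonic, 1 atm) at B3LYP-D3(BJ)/def2-SVP in the gas phase raises the barrier, counted from the separated molecules, by 15.2 kcal/mol. The treatment of low modes after Grimme places the entropy of each vibration between that of a harmonic oscillator and that of a free rotor, closer to the rotor the softer the vibration is, while zero-point energy and enthalpy stay harmonic. With it the optimised structures yield a 22.5 kcal/mol barrier in free energy (low modes after Grimme, 1 atm) above the separated molecules at ωB97M-V/def2-TZVP//B3LYP-D3(BJ)/def2-SVP in the gas phase. Changing the standard state leaves a 20.6 kcal/mol barrier in free energy (low modes after Grimme, 1 M) above the separated molecules at ωB97M-V/def2-TZVP//B3LYP-D3(BJ)/def2-SVP in the gas phase.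

Now the level of theory, on unchanged geometries: the barrier in electronic energy above the separated molecules in the gas phase, always with the saddle point and the minima on both sides as optimised at B3LYP-D3(BJ)/def2-SVP, comes to 2.0 kcal/mol at B3LYP-D3(BJ)/def2-SVP, 7.5 kcal/mol at B3LYP/6-31G(d), 0.1 kcal/mol at B3LYP-D3(BJ)/6-31G(d), 6.0 kcal/mol at ωB97X-D/6-311+G(d,p) and 7.2 kcal/mol at ωB97M-V/def2-TZVP. Against the level of the geometry itself, in electronic energy in the gas phase, the change from B3LYP-D3(BJ)/def2-SVP to B3LYP/6-31G(d)//B3LYP-D3(BJ)/def2-SVP raises the barrier, counted from the separated molecules, by 5.5 kcal/mol. Likewise, in electronic energy in the gas phase, the change from B3LYP-D3(BJ)/def2-SVP to B3LYP-D3(BJ)/6-31G(d)//B3LYP-D3(BJ)/def2-SVP lowers the barrier, counted from the separated molecules, by 1.9 kcal/mol. Further, in electronic energy in the gas phase, the change from B3LYP-D3(BJ)/def2-SVP to ωB97X-D/6-311+G(d,p)//B3LYP-D3(BJ)/def2-SVP raises the barrier, counted from the separated molecules, by 4.0 kcal/mol.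

The medium closes the answer. Going from the gas phase to a conductor-like polarizable continuum model of acetonitrile at B3LYP-D3(BJ)/def2-SVP, in electronic energy, raises the barrier, counted from the separated molecules, by 1.9 kcal/mol. Going from the gas phase to the SMD (solvation model based on density) continuum model of acetonitrile at B3LYP-D3(BJ)/def2-SVP, in electronic energy, raises the barrier, counted from the separated molecules, by 1.6 kcal/mol. Going from the gas phase to the SMD (solvation model based on density) continuum model of toluene at B3LYP-D3(BJ)/def2-SVP, in electronic energy, moves the barrier, counted from the separated molecules, by 0.7 kcal/mol, which counts as about the same.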